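The question is how high the barrier of the step `CC(C)(C)/[C:9](C)=[S+:8]/[O-:5].FC(F)(F)[C:3]#[CH:6]>>CC(C)(C)[C@@:9]1(C)[S:8][O:5][CH:6]=[C:3]1C(F)(F)F` stands, and how far that figure differs between the settings computed.

C9 carries a tert-butyl group and a methyl group, and its remaining link is the double bond to S8. S8 bears a formal positive charge and holds O5, which bears a formal negative charge, so C9, S8 and O5 make a chain of three atoms with a carbon end and an oxygen end. The other reactant is a terminal alkyne. C6 carries its one hydrogen, C3 carries the trifluoromethyl group, and the triple bond C3-C6 joins them.

No atom leaves and no hydrogen moves: every atom of both reactants is found in the product. The two ends of the chain meet the two ends of the triple bond, and the product says which goes with which. C9 is bonded to C3, the carbon with the trifluoromethyl group, and O5 is bonded to C6, the carbon with the hydrogen. So two new bonds form in the same step, C9-C3 and O5-C6.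

The product has a ring of five atoms: C9, S8, O5, C6 and C3. C9 now has four single bonds, to the tert-butyl group, the methyl group, S8 and C3, and it is a stereocentre as drawn. C3 and C6 remain joined in the ring by a double bond, with the trifluoromethyl group still on C3 and the hydrogen still on C6. The formal charges on S8 and O5 are gone, and the product is neutral as drawn.

At the saddle point the reacting atoms form a ring of five atoms. What remains is the cost of reaching it.

Each number in a solvent rests on single points at the gas-phase geometries, in electronic energy at B3LYP-D3(BJ)/def2-SVP, and is set against the gas phase; the barrier is counted from the complex of the two partners; up to 0.5 kcal/mol counts as about the same. The calculation finds a barrier of 18.9 kcal/mol in the gas phase. The conductor-like model raises the barrier by 0.7 kcal/mol in acetonitrile and raises it by 0.4 kcal/mol in toluene: the second counts as about the same as in the gas phase. SMD raises the barrier by 0.1 kcal/mol in acetonitrile and raises it by 0.1 kcal/mol in toluene: both count as about the same as in the gas phase. The two continuum models part most for acetonitrile: SMD gives a barrier 0.6 kcal/mol lower than the conductor-like model. The charges are IAO charges. The labelled atoms are C9, S8 and O5 of the chain and C3 and C6 of the triple bond; at them C9-C3 and O5-C6 form, C9-S8 drops to a single bond and C3-C6 drops to a double bond. At the transition state the labelled atoms bear 0.38 e less charge, signs aside, than at the reactant end of the path. In every 100 steps computed alike whose labelled atoms bear over 0.10 e less charge, signs aside, at the transition state, acetonitrile in the conductor-like model lowers the barrier in 31, raises it in 33 and leaves it about the same in 36: this step belongs to the 33 with the higher barrier; in SMD acetonitrile leaves this step's barrier about the same. The def2-SVP basis is too small for the bonds of oxidised sulfur. For steps of this kind the more reliable ωB97M-V/def2-TZVP puts the gas-phase barrier about 7 kcal/mol higher than B3LYP-D3(BJ)/def2-SVP does, which would make it about 26 kcal/mol for this step.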